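Start with the groups on the reacting atoms, as drawn: `C[C:8]#[N+:3][CH2-:6].C1CO[CH:4]=[CH:9]C1>>C[C:8]1=[N:3][CH2:6][C@@H:4]2OCCC[C@H:9]12`. C8 carries a methyl group and is bound to N3, which has a formal positive charge. C6 is a methylene end with a formal negative charge. In the six-membered ring of the other molecule, C4 carries the ring oxygen and C9 is joined to a ring methylene. C8-C9 and C6-C4 form, C9-C4 drops to a single bond, C8-N3 drops from a triple to a double bond, and a five-membered ring closes.

As drawn, from left to right, this step is a 1,3-dipolar cycloaddition of a nitrile ylide to an alkene.

What should the barrier be? The forecaster reasoned that the filled orbital of this dipole would govern its reactivity, and that it would pair best with an electron-poor alkene. The forecaster thought the ring oxygen pushed density onto C9. That mismatch was expected to widen both frontier orbital gaps (a mistake, since the oxygen widens the gap from the dipole's filled orbital to the alkene's empty one but narrows the other) and to lift the barrier above that of an unsubstituted alkene. The forecaster expected a release of energy as well, because a high-energy dipole would be consumed and pi bonds would be traded for two new carbon-carbon sigma bonds.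

One saddle point can carry several numbers, so which one is meant? The setting, unless another is named: electronic energy, ωB97M-V/def2-TZVP//B3LYP-D3(BJ)/def2-SVP, the gas phase, with a barrier measured from the separated molecules. The calculation arrives at a barrier that comes to 13.2 kcal/mol above the separated molecules, in electronic energy at ωB97M-V/def2-TZVP//B3LYP-D3(BJ)/def2-SVP in the gas phase. The blind forecast of 12.0 kcal/mol for the barrier in electronic energy above the separated molecules at ωB97M-V/def2-TZVP//B3LYP-D3(BJ)/def2-SVP in the gas phase was 1.2 kcal/mol too low, which counts as a hit.

What does that figure leave out? Zero-point energy is the vibrational energy that a molecule retains even in its lowest state. Including it yields a barrier that comes to 13.9 kcal/mol above the separated molecules, in electronic energy with zero-point energy at ωB97M-V/def2-TZVP//B3LYP-D3(BJ)/def2-SVP in the gas phase. The next kind of energy brings a barrier that comes to 13.5 kcal/mol above the separated molecules, in enthalpy at ωB97M-V/def2-TZVP//B3LYP-D3(BJ)/def2-SVP in the gas phase. And the free energy, the number a sceptic asks for next? The same saddle point shows a barrier that comes to 25.8 kcal/mol above the separated molecules, in free energy (harmonic, 1 atm) at ωB97M-V/def2-TZVP//B3LYP-D3(BJ)/def2-SVP in the gas phase. Treating the low modes apart leads to a barrier that comes to 26.4 kcal/mol above the separated molecules, in free energy (low modes after Grimme, 1 atm) at ωB97M-V/def2-TZVP//B3LYP-D3(BJ)/def2-SVP in the gas phase.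

What depends on the standard state? A change of standard state brings a barrier that comes to 23.9 kcal/mol above the separated molecules, in free energy (harmonic, 1 M) at ωB97M-V/def2-TZVP//B3LYP-D3(BJ)/def2-SVP in the gas phase. With the low modes treated apart, the same change brings a barrier that comes to 24.5 kcal/mol above the separated molecules, in free energy (low modes after Grimme, 1 M) at ωB97M-V/def2-TZVP//B3LYP-D3(BJ)/def2-SVP in the gas phase.

Where does the step lead? The path spans a -68.2 kcal/mol reaction energy between the minima at the two ends of the path, in electronic energy at ωB97M-V/def2-TZVP//B3LYP-D3(BJ)/def2-SVP in the gas phase. It also carries a -59.1 kcal/mol reaction energy between the minima at the two ends of the path, in electronic energy at B3LYP-D3(BJ)/def2-SVP in the gas phase. The two sides show a -72.9 kcal/mol reaction energy between the separate, relaxed molecules of the two sides, in electronic energy at ωB97M-V/def2-TZVP//B3LYP-D3(BJ)/def2-SVP in the gas phase. The blind forecast of -55.0 kcal/mol for the reaction energy in electronic energy between the separate, relaxed molecules of the two sides at ωB97M-V/def2-TZVP//B3LYP-D3(BJ)/def2-SVP in the gas phase was 17.9 kcal/mol too high.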